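Let us put on the board what the forecaster could see: the two drawn structures, the list of bonds that change, and the question. It saw no energy, no length, no geometry. The reactant is `[H]/N=[C:1](\[N:4]=[C:6]=O)[N:7](C)C` and the product is `C[N:7](C)[C:6](=O)[N:4]=[C:1]=N`.

We read the drawings. In the reactant the dimethylamino nitrogen N7 is bonded to C1, and C1 carries N4, which in turn carries the isocyanate carbon C6. In the product N7 is bonded to C6. So N7-C6 forms and N7-C1 breaks, and the reacting atoms N7, C1, N4 and C6 close a ring of four atoms on the way.

Now the forecast. The forecaster reasoned that C6 would be a strong electrophile, since it carries two cumulated double bonds to heteroatoms. It reasoned that N7 would act as the nucleophile and lean over toward C6 while its old bond stretches. The forecaster thought that the small ring would cost energy and that N7 would have to give up its conjugation with C1 ahead of any new conjugation with the carbonyl group. The forecaster argued that the electrophilic carbon and the built-in nearness of the groups would help against that cost, and from this balance it guessed its barrier. For the geometry, the forecaster expected the breaking bond to be stretched beyond a normal single bond. It expected the forming bond to be still long, since the isocyanate carbon should accept a nucleophile at long range. The forecaster pictured both bonds as equally partway through their change, and it guessed a central transition state.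

We turn to the calculation and begin with the geometry of the saddle point, which has a single imaginary frequency of 323i cm-1. For the new bond the calculation gives N7-C6 at 1.51 Å at the transition state, against N7-C6 at 1.37 Å at the product end of the path. On this length: the blind forecast of 1.85 Å for N7-C6 at the transition state came out 0.34 Å too long. For the old bond the calculation gives N7-C1 at 2.01 Å, against N7-C1 at 1.38 Å at the reactant end of the path. On this length: the blind forecast of 1.75 Å for N7-C1 at the transition state came out 0.26 Å too short. Which of the two does the imaginary mode move? In the calculation N7-C1 makes up 97% of the stretching of the two forming and breaking bonds in the imaginary mode.

Next we ask how high the saddle point lies. A word on conventions: the level is ωB97M-V/def2-TZVP//B3LYP-D3(BJ)/def2-SVP in the gas phase and the energies are given in electronic energy, unless something else is named; a barrier is counted from the minimum at the reactant end of the path. The calculation gives a barrier of 29.9 kcal/mol in electronic energy above the minimum at the reactant end of the path at ωB97M-V/def2-TZVP//B3LYP-D3(BJ)/def2-SVP in the gas phase. On the barrier: the blind forecast of 28.0 kcal/mol for the barrier in electronic energy above the minimum at the reactant end of the path at ωB97M-V/def2-TZVP//B3LYP-D3(BJ)/def2-SVP in the gas phase came out 1.9 kcal/mol too low, which counts as a hit.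

What remains is where on the path the saddle point stands. For this we need bond orders: the bond orders are of Wiberg's kind, in the IAO basis and the charges are IAO charges, at B3LYP-D3(BJ)/def2-SVP. The calculation gives an N7-C6 bond order of 0.84 at the transition state and an N7-C1 bond order of 0.34. Measured against the two ends of the path, N7-C6 has covered 70% of the way to its product bond order, and N7-C1 has covered 71% of the way to its product bond order. On the position: the blind forecast that the transition state would be central does not hold: the transition state is late.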